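In `CCO[C:3]1=[C:8](C)[CH2:6][S:1](=O)(=O)[CH2:7]1` the ethoxy group sits on C3 and a methyl group on C8, the two carbons of the ring double bond. C6 and C7 are bare methylene carbons, each bonded to S1, and S1 carries two oxygens. C6 hangs on C8, and C7 hangs on C3. Both C6-S1 and C7-S1 break, and S1 leaves with its oxygens as sulfur dioxide. C3-C7 and C6-C8 rise to double bonds, and C8-C3 drops to a single bond.

The forecaster pictured both carbon-sulfur bonds breaking in one transition state. The forecaster expected only a slight lowering of the barrier from the two groups, since neither should conjugate directly with the breaking bonds. The forecaster reasoned that splitting one ring into two molecules would cost electronic energy. It thought the new conjugation and the strong sulfur-oxygen bonds of free sulfur dioxide would not repay that in full. The forecaster concluded that the reaction energy should be moderately uphill, and that the barrier should be that of a synchronous bond-breaking step.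

Time for the calculation. Barriers are counted from the reactant at its lowest located minimum; unless something else is named they are given in electronic energy, in the gas phase, at ωB97M-V/def2-TZVP//B3LYP-D3(BJ)/def2-SVP. For this saddle point the calculation finds a barrier of 31.6 kcal/mol in electronic energy above the reactant at its lowest located minimum at ωB97M-V/def2-TZVP//B3LYP-D3(BJ)/def2-SVP in the gas phase. The blind forecast of 35.0 kcal/mol for the barrier in electronic energy above the reactant at its lowest located minimum at ωB97M-V/def2-TZVP//B3LYP-D3(BJ)/def2-SVP in the gas phase was 3.4 kcal/mol too high. For the finished fragmentation the computed result is a reaction energy in electronic energy between the separate, relaxed molecules of the two sides at ωB97M-V/def2-TZVP//B3LYP-D3(BJ)/def2-SVP in the gas phase that comes to 15.1 kcal/mol. Concerning the whole step, the blind forecast of 17.0 kcal/mol for the reaction energy in electronic energy between the separate, relaxed molecules of the two sides at ωB97M-V/def2-TZVP//B3LYP-D3(BJ)/def2-SVP in the gas phase was 1.9 kcal/mol too high, which counts as a hit.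

Now the same saddle point in other kinds of energy. Zero-point energy brings a barrier of 29.9 kcal/mol in electronic energy with zero-point energy above the reactant at its lowest located minimum at ωB97M-V/def2-TZVP//B3LYP-D3(BJ)/def2-SVP in the gas phase. Then comes a barrier of 30.1 kcal/mol in enthalpy above the reactant at its lowest located minimum at ωB97M-V/def2-TZVP//B3LYP-D3(BJ)/def2-SVP in the gas phase. The enthalpy of activation is the heat taken up at constant pressure in going from the reactant to the saddle point. Next comes a barrier of 29.6 kcal/mol in free energy (harmonic, 1 atm) above the reactant at its lowest located minimum at ωB97M-V/def2-TZVP//B3LYP-D3(BJ)/def2-SVP in the gas phase. Treating the low modes separately gives a barrier of 29.5 kcal/mol in free energy (low modes after Grimme, 1 atm) above the reactant at its lowest located minimum at ωB97M-V/def2-TZVP//B3LYP-D3(BJ)/def2-SVP in the gas phase. The change of standard state brings a barrier of 29.6 kcal/mol in free energy (harmonic, 1 M) above the reactant at its lowest located minimum at ωB97M-V/def2-TZVP//B3LYP-D3(BJ)/def2-SVP in the gas phase, and beside it stands a barrier of 29.5 kcal/mol in free energy (low modes after Grimme, 1 M) above the reactant at its lowest located minimum at ωB97M-V/def2-TZVP//B3LYP-D3(BJ)/def2-SVP in the gas phase.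

Now the geometries stay put and the method changes. Keeping the structures of the saddle point and of the minima on both sides as B3LYP-D3(BJ)/def2-SVP gave them, the barrier in electronic energy above the reactant at its lowest located minimum in the gas phase is 17.7 kcal/mol at B3LYP-D3(BJ)/def2-SVP, 20.1 kcal/mol at B3LYP-D3(BJ)/6-31G(d), 26.1 kcal/mol at M06-2X/6-311+G(d,p), 26.8 kcal/mol at ωB97X-D/6-311+G(d,p) and 31.6 kcal/mol at ωB97M-V/def2-TZVP. Starting from the geometry's own level, going from B3LYP-D3(BJ)/def2-SVP to B3LYP-D3(BJ)/6-31G(d)//B3LYP-D3(BJ)/def2-SVP, in electronic energy in the gas phase, raises the barrier, counted from the reactant at its lowest located minimum, by 2.4 kcal/mol. Then going from B3LYP-D3(BJ)/def2-SVP to M06-2X/6-311+G(d,p)//B3LYP-D3(BJ)/def2-SVP, in electronic energy in the gas phase, raises the barrier, counted from the reactant at its lowest located minimum, by 8.4 kcal/mol. Next, going from B3LYP-D3(BJ)/def2-SVP to ωB97X-D/6-311+G(d,p)//B3LYP-D3(BJ)/def2-SVP, in electronic energy in the gas phase, raises the barrier, counted from the reactant at its lowest located minimum, by 9.1 kcal/mol.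

Last come the continuum solvents: going from the gas phase to a conductor-like polarizable continuum model of acetonitrile at B3LYP-D3(BJ)/def2-SVP, in electronic energy, moves the barrier, counted from the reactant at its lowest located minimum, by 0.2 kcal/mol, which counts as about the same, and going from the gas phase to the SMD (solvation model based on density) continuum model of acetonitrile at B3LYP-D3(BJ)/def2-SVP, in electronic energy, moves the barrier, counted from the reactant at its lowest located minimum, by 0.3 kcal/mol, which counts as about the same. With the other solvent, going from the gas phase to a conductor-like polarizable continuum model of toluene at B3LYP-D3(BJ)/def2-SVP, in electronic energy, moves the barrier, counted from the reactant at its lowest located minimum, by 0.3 kcal/mol, which counts as about the same, and going from the gas phase to the SMD (solvation model based on density) continuum model of toluene at B3LYP-D3(BJ)/def2-SVP, in electronic energy, moves the barrier, counted from the reactant at its lowest located minimum, by 0.4 kcal/mol, which counts as about the same.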